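Start with the groups at the reacting atoms, as drawn in `CC(=O)c1ccc([C:6](=[O:5])[CH:9]=[C:2]=[O:4])cc1.CO[C:3]#[CH:8]>>CO[c:3]1[o:5][c:6](-c2ccc(C(C)=O)cc2)[cH:9][c:2](=[O:4])[cH:8]1`. The step drawn here, read from left to right, is a [4+2] cycloaddition of an alpha-oxoketene with an alkyne to a 4H-pyran-4-one.

On the left stands the alpha-oxoketene. C6 is a ketone carbon, double-bonded to O5 and carrying a benzene ring with an acetyl group para to it. C6 is also joined to C9, a carbon with one hydrogen, and C9 is double-bonded to C2, the ketene carbon, whose other partner is O4. So the reacting chain runs O5, C6, C9, C2, with O5 at one end and C2 at the other.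

The partner is methoxyacetylene, with C3-C8 as its triple bond. C3 carries the methoxy group through that group's oxygen, and C8 carries a hydrogen.

Two bonds form: O5-C3 joins the ketone oxygen to the methoxy-bearing alkyne carbon, and C2-C8 joins the ketene carbon to the hydrogen-bearing alkyne carbon. No bond breaks outright. Along the old chain, O5-C6 drops to a single bond, C6-C9 rises to a double bond and C9-C2 drops to a single bond. C3-C8, triple in the alkyne, is drawn as a double bond on the right. C2-O4 is drawn as a double bond on both sides.

What is new on the right is a six-membered ring of O5, C6, C9, C2, C8 and C3, with O5 as the ring oxygen. C3 now bears the methoxy group and O5, C6 bears the aryl ring, C2 bears O4, and C9 and C8 bear one hydrogen each.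

Geometries from B3LYP-D3(BJ)/def2-SVP; on them electronic energies in the gas phase, barriers from the separated molecules. This step's barrier is 9.7 kcal/mol at M06-2X/def2-TZVP and 9.5 kcal/mol at ωB97M-V/def2-TZVP: it moves by -0.2 kcal/mol. Over 47 steps of the class, computed alike, that change has a median of -0.8 kcal/mol; its middle eight tenths run from -1.6 kcal/mol to -0.2 kcal/mol: this step lies at the upper edge of that span. For a next step of this class computed alike: add the class's median to the barrier at M06-2X/def2-TZVP and allow for 0.8 kcal/mol: so near the sum came to the barrier at ωB97M-V/def2-TZVP in eight of ten or more of these steps. For this step the sum is 8.9 kcal/mol and the barrier at ωB97M-V/def2-TZVP 9.5 kcal/mol: 0.6 kcal/mol apart, within the allowance.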